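How high is the barrier of this step, and what does its transition state look like?

The forecaster saw `C/[N+:1]([CH2-:7])=[CH:4]\c1ccc([N+](=O)[O-])cc1.[CH:2]#[CH:3]>>C[N:1]1[CH2:7][CH:3]=[CH:2][C@H:4]1c1ccc([N+](=O)[O-])cc1`, and it thought of a ring closing between the two ends of one molecule and the two carbons of the other. The step drawn here, read from left to right, is a 1,3-dipolar cycloaddition of an azomethine ylide to an alkyne. Partner A is `[CH2-:7]/[N+:1](C)=[CH:4]/c1ccc([N+](=O)[O-])cc1`, which bears N1, C4 and C7, and partner B is `[CH:2]#[CH:3]`, which bears C2 and C3.

Read the drawing slowly with me. In partner A, N1 carries a methyl group and the positive formal charge, C7 is a methylene end with the negative formal charge, and C4 is double-bonded to N1 and bears a benzene ring with a nitro group. In partner B, C2 and C3 share a triple bond. On the right of the arrow, C4-C2 and C7-C3 are new bonds, N1-C4 has dropped to a single bond, and N1, C7, C3, C2 and C4 make a five-membered ring with a double bond between C2 and C3. So two bonds form in this drawing.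

Now think as the forecaster did, with only those structures in hand. The forecaster judged partner B a poor, unpolarized reaction partner, and it expected the barrier to show that. For the geometry, the forecaster reasoned that C7 should be the more localized and more open end, so it expected the C7-C3 distance to be the shorter one. The forecaster expected C4-C2 to stay longer because the aryl ring on C4 should stabilize the charge there and stand in the way of the approach. The forecaster reasoned that the stabilized dipole and the unactivated alkyne should move the transition state somewhat along the path. Even so, the forecaster expected the forming distances to stay long beside the product bonds, and it concluded that the transition state should be early.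

With those expectations on the table, we can turn to the calculation, taking the height of the climb to begin with. Energies are given in electronic energy at ωB97M-V/def2-TZVP//B3LYP-D3(BJ)/def2-SVP in the gas phase and a barrier is counted from the complex of the two partners, unless something else is named. Level after level on the same structures (the saddle point and the minima on both sides, from B3LYP-D3(BJ)/def2-SVP), the barrier in electronic energy above the complex of the two partners in the gas phase reads 4.6 kcal/mol at B3LYP-D3(BJ)/def2-SVP, 5.4 kcal/mol at B3LYP/6-31G(d), 2.9 kcal/mol at PBE0-D3(BJ)/def2-SVP, 5.2 kcal/mol at ωB97X-D/def2-SVP and 5.0 kcal/mol at ωB97M-V/def2-TZVP. The blind forecast of 14.0 kcal/mol for the barrier in electronic energy above the complex of the two partners at ωB97M-V/def2-TZVP//B3LYP-D3(BJ)/def2-SVP in the gas phase was 9.0 kcal/mol too high. Past the saddle point, the path closes with a reaction energy of -80.7 kcal/mol in electronic energy between the minima at the two ends of the path at ωB97M-V/def2-TZVP//B3LYP-D3(BJ)/def2-SVP in the gas phase. Two continuum media give a further view of the climb. The barrier, counted from the separated molecules, rises by 3.0 kcal/mol on the way from the gas phase into the SMD (solvation model based on density) continuum model of acetonitrile, at B3LYP-D3(BJ)/def2-SVP, in electronic energy. The barrier, counted from the separated molecules, rises by 1.3 kcal/mol on the way from the gas phase into the SMD (solvation model based on density) continuum model of toluene, at B3LYP-D3(BJ)/def2-SVP, in electronic energy.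

Now leave the energies and look at the saddle point itself, one forming bond at a time. Take C4-C2: the optimised structure has a C4-C2 distance of 2.48 Å at the transition state. The forecast of 2.30 Å for C4-C2 was 0.18 Å too short. For C7-C3, the same structure has a C7-C3 distance of 2.37 Å. The forecast of 2.22 Å for C7-C3 was 0.15 Å too short, which counts as a hit. Side by side, C7-C3 at the transition state, 2.37 Å, is shorter than C4-C2, 2.48 Å. The path then ends with a C4-C2 distance of 1.51 Å at the product end of the path and a C7-C3 distance of 1.50 Å.

How far have these bonds come at the saddle point? A second measure helps here. The charges are IAO charges and the bond orders are of Wiberg's kind, in the IAO basis, at B3LYP-D3(BJ)/def2-SVP. Between the reacting ends the calculation finds a bond order of 0.20 for C4-C2 at the transition state and a bond order of 0.25 for C7-C3. Inside the old framework, the structure carries a bond order of 2.69 for C2-C3 and a bond order of 1.35 for C7-N1. C4-C2 has covered 19% of the way to its product bond order, and C7-C3 has covered 24% of the way to its product bond order. On average the two forming bonds stand at 21% of their change in bond order, with a synchronicity of 0.89 at the transition state. C7-C3 and C4-C2 are about equally far along at the transition state. As for charge, partner A has given up 0.10 e of charge at the transition state, and partner B has taken up 0.10 e of charge at the transition state. Along the path the bonds change in one stage. The blind forecast that the transition state would be early holds: this is an early transition state.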